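Start with the ring of `C[C@@H:6]1[C:4](=O)[O:9][CH2:1][CH:2]=[C:7]1c1ccccc1`. It has six members, five carbons and one oxygen, and it is a cyclic ester. C4 is the carbonyl carbon, bonded to the ring oxygen O9 and to C6. C6 carries a methyl group and a hydrogen, and it is the one stereocentre of the molecule. Its other ring neighbour is C7, which carries a phenyl group and has a double bond to C2. C2 has one hydrogen and is joined to C1, a methylene group, and C1 is bonded to O9. That closes the ring.

What must happen for this ring to come apart? Two bonds break, C6-C4 and C1-O9, and C4 leaves with O9 and the carbonyl oxygen as carbon dioxide, `O=[C:4]=[O:9]`. In the same step C6-C7 rises to a double bond, C2-C1 rises to a double bond, O9-C4 rises to a double bond, and C7-C2 drops to a single bond. The whole change reads `C[C@@H:6]1[C:4](=O)[O:9][CH2:1][CH:2]=[C:7]1c1ccccc1>>C/[CH:6]=[C:7](\c1ccccc1)[CH:2]=[CH2:1].O=[C:4]=[O:9]`. What stays behind is a diene running over C6, C7, C2 and C1.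

Where is the fork, if the bonds are the same on both sides? It lies in the geometry of the new double bond at C6-C7. The Z-alkene path ends in `[CH2:1]=[CH:2]/[C:7](=[CH:6]/C)c1ccccc1`, with the methyl group on C6 cis to the phenyl group on C7. The E-alkene path ends in `C=C/C(=C\C)c1ccccc1`, with these two groups trans to each other.

What might the structures alone suggest? The forecaster pictured the phenyl group lying in the plane of the forming diene to conjugate with it. It reasoned that a methyl group cis to the phenyl group would press on the ortho hydrogens of the ring. The forecaster reasoned that only a twist of the phenyl group out of conjugation would relieve this, and that the twist would cost stabilization while the new double bond was forming. On the E-alkene path the forecaster expected a milder cost, with the methyl group pointing toward the C1 end of the forming diene. The forecaster expected that the preference of the product for the trans arrangement would already be felt in the barrier. The forecaster expected that the E-alkene path would have the lower barrier, and it also guessed a figure for the gap between the two.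

Energies come next. Unless something else is named, an energy here is an electronic energy at ωB97M-V/def2-TZVP on geometries from B3LYP-D3(BJ)/def2-SVP in the gas phase, and a barrier is counted from the reactant at its lowest located minimum. The blind forecast that the E-alkene path would have the lower barrier does not hold: the barrier in electronic energy above the reactant at its lowest located minimum at ωB97M-V/def2-TZVP//B3LYP-D3(BJ)/def2-SVP in the gas phase on the E-alkene path, 47.3 kcal/mol, is higher than that on the Z-alkene path, 43.0 kcal/mol. On the size of the gap, the blind forecast of 2.0 kcal/mol for the gap by which the E-alkene path would lie below the other, both barriers taken in electronic energy above the reactant at its lowest located minimum at ωB97M-V/def2-TZVP//B3LYP-D3(BJ)/def2-SVP in the gas phase, came out 6.3 kcal/mol too large.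

How do the two paths stand side by side? The Z-alkene path is favoured over the E-alkene path, of the paths computed, and the barrier in electronic energy above the reactant at its lowest located minimum at ωB97M-V/def2-TZVP//B3LYP-D3(BJ)/def2-SVP in the gas phase of the Z-alkene path lies 4.3 kcal/mol below that of the E-alkene path.

What do the two transition states look like? Bond orders are Wiberg bond orders in the IAO basis, at B3LYP-D3(BJ)/def2-SVP. As for their place along the path, the transition state is central in both paths.

How evenly do the bonds move at these two points? The two paths show a synchronicity of 0.64 at the Z-alkene transition state and a synchronicity of 0.59 at the E-alkene transition state.

Which of the two breaking bonds has gone further? At the Z-alkene transition state, C6-C4 is less advanced than C1-O9, and at the E-alkene transition state, C6-C4 is less advanced than C1-O9. Path against path, the two paths are about the same in the mean share of their change in bond order that the two breaking bonds have made, the share of its change in bond order that C6-C4 has made and the share of its change in bond order that C1-O9 has made, all at the transition state.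

Where do the two paths end? The reaction energy in electronic energy between the separate, relaxed molecules of the two sides at ωB97M-V/def2-TZVP//B3LYP-D3(BJ)/def2-SVP in the gas phase on the E-alkene path, 2.5 kcal/mol, is higher than that on the Z-alkene path, 1.0 kcal/mol. The forecaster's expectation that the product would prefer the trans arrangement is therefore wrong at this level.

And the method that supplied the geometries? The barrier in electronic energy above the reactant at its lowest located minimum at B3LYP-D3(BJ)/def2-SVP in the gas phase on the Z-alkene path, 37.6 kcal/mol, is lower than that on the E-alkene path, 42.0 kcal/mol.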